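Which groups sit on the reacting atoms of `COC(=O)[N-:9]/[N+:6](C)=[N:2]/C.CCO[C:1]#[CH:7]>>CCO[C:1]1=[CH:7][N:2](C)[N:6](C)[N:9]1C(=O)OC`? In the chain of three nitrogens on the left, N9 carries a methoxycarbonyl group and the formal negative charge, N6 carries a methyl group and the formal positive charge, and N2 carries a methyl group. In the other molecule, ethoxyacetylene, C1 carries the ethoxy group through its oxygen and C7 carries one hydrogen.

The step drawn here, read from left to right, is a 1,3-dipolar cycloaddition of an azimine to an alkyne.

Which bonds are new on the product side? N2-C7 forms, joining the methyl-bearing end of the chain to the hydrogen-bearing alkyne carbon. N9-C1 forms, joining the methoxycarbonyl-bearing nitrogen to the ethoxy-bearing carbon. The product is one molecule with a five-membered ring of C1, C7, N2, N6 and N9.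

Which bonds are gone? No pair of atoms bonded on the left is parted on the right. N2-N6, drawn double in the reactant, drops to a single bond. C7-C1, drawn triple in ethoxyacetylene, stands as the double bond of the ring.

Where are the formal charges on the product side? The product is drawn with none.

Both levels are run on one set of geometries, from B3LYP-D3(BJ)/def2-SVP; the energies are electronic, in the gas phase; each reaction energy is taken between the separate, relaxed molecules of the two sides.

This step's reaction energy is -65.5 kcal/mol at M06-2X/def2-TZVP and -68.9 kcal/mol at ωB97M-V/def2-TZVP, a shift of -3.4 kcal/mol.

In this class, with 413 steps counted, the median shift is -2.8 kcal/mol, with eight of ten between -3.7 kcal/mol and -1.8 kcal/mol; among those counted, this step lies inside that span.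

For a further step in this class, take 2.8 kcal/mol off the value at M06-2X/def2-TZVP, and the result estimates that step's reaction energy at ωB97M-V/def2-TZVP, allowing 1.0 kcal/mol, as far as that span reaches from the median; the margin is on the shift between the two levels alone, not on how accurate either level is.

This step by the rule: -65.5 kcal/mol less 2.8 kcal/mol comes to -68.3 kcal/mol; the value computed at ωB97M-V/def2-TZVP is -68.9 kcal/mol, a gap of 0.6 kcal/mol, inside the margin.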